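Study notes on one step, kept for later. The ring reactant is `O=c1o[cH:8][cH:5][cH:3][c:9]1C(F)(F)F`. C9 carries the trifluoromethyl group and stands next to the ring carbonyl carbon; C8 is bonded to the ring oxygen; C5 and C3 lie between them. The alkyne is `CS[C:1]#[C:6]C`: C1 carries the methylthio group, C6 the methyl group. The product as drawn is `CS[C:1]1=[C:6](C)[C@:9]2(C(F)(F)F)C(=O)O[C@H:8]1[CH:5]=[CH:3]2`. Reading across, C9-C6 forms, so the carbon with the trifluoromethyl group meets the carbon with the methyl group. C8-C1 forms as well, joining the carbon on the ring oxygen to the carbon with the sulfur. C3-C5 rises to a double bond, while C9-C3 and C5-C8 drop to single bonds and C1-C6 drops from a triple to a double bond. The carbonyl group and the ring oxygen stay in the product, now as a bridge between C9 and C8.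

As drawn, from left to right, this step is a Diels-Alder reaction of a 2-pyrone with an alkyne.

Questions for this step: how high is its saddle point above the two molecules, what happens to that number as the kind of energy changes, and which number do I quote as the barrier?

Convention first: the level is ωB97M-V/def2-TZVP//B3LYP-D3(BJ)/def2-SVP in the gas phase and the energies are given in electronic energy, unless something else is named; a barrier is counted from the separated molecules. Start from the bare electronic energy, where the calculation finds a 22.3 kcal/mol barrier in electronic energy above the separated molecules at ωB97M-V/def2-TZVP//B3LYP-D3(BJ)/def2-SVP in the gas phase. Adding zero-point energy, the step carries a 23.2 kcal/mol barrier in electronic energy with zero-point energy above the separated molecules at ωB97M-V/def2-TZVP//B3LYP-D3(BJ)/def2-SVP in the gas phase. Taken as a shift, going from electronic energy to electronic energy with zero-point energy at B3LYP-D3(BJ)/def2-SVP in the gas phase moves the barrier, counted from the separated molecules, by 0.9 kcal/mol, which counts as about the same. Enthalpy is the next kind, and there the step has a 22.5 kcal/mol barrier in enthalpy above the separated molecules at ωB97M-V/def2-TZVP//B3LYP-D3(BJ)/def2-SVP in the gas phase. As a shift, going from electronic energy to enthalpy at B3LYP-D3(BJ)/def2-SVP in the gas phase moves the barrier, counted from the separated molecules, by 0.2 kcal/mol, which counts as about the same.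

The next quantity is the one that enters a rate expression: the reversible work, at constant temperature and pressure, of taking the separated molecules in their standard state up to the saddle point.

In free energy the step carries a 37.4 kcal/mol barrier in free energy (harmonic, 1 atm) above the separated molecules at ωB97M-V/def2-TZVP//B3LYP-D3(BJ)/def2-SVP in the gas phase. Seen as a shift, going from electronic energy to free energy (harmonic, 1 atm) at B3LYP-D3(BJ)/def2-SVP in the gas phase raises the barrier, counted from the separated molecules, by 15.1 kcal/mol. Turning to the low modes, the step stands at a 37.7 kcal/mol barrier in free energy (low modes after Grimme, 1 atm) above the separated molecules at ωB97M-V/def2-TZVP//B3LYP-D3(BJ)/def2-SVP in the gas phase. In shift form, going from electronic energy to free energy (low modes after Grimme, 1 atm) at B3LYP-D3(BJ)/def2-SVP in the gas phase raises the barrier, counted from the separated molecules, by 15.4 kcal/mol. Then the standard state, which for the harmonic treatment leaves a 35.5 kcal/mol barrier in free energy (harmonic, 1 M) above the separated molecules at ωB97M-V/def2-TZVP//B3LYP-D3(BJ)/def2-SVP in the gas phase. Both changes at once leave a 35.8 kcal/mol barrier in free energy (low modes after Grimme, 1 M) above the separated molecules at ωB97M-V/def2-TZVP//B3LYP-D3(BJ)/def2-SVP in the gas phase.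

The step has a reaction energy in electronic energy between the minima at the two ends of the path at B3LYP-D3(BJ)/def2-SVP in the gas phase that comes to -26.3 kcal/mol. It also has a reaction energy in electronic energy between the minima at the two ends of the path at ωB97M-V/def2-TZVP//B3LYP-D3(BJ)/def2-SVP in the gas phase that comes to -30.7 kcal/mol.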